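Let us put the reaction on the board and take our time with it: `C1COC([C:5]#[N+:9][S-:8])O1.CS[CH:1]=[CH2:2]>>CS[C@@H:1]1[S:8][N:9]=[C:5](C2OCCO2)[CH2:2]1`.

We begin with the left-hand molecule. C5 bears a ring carbon, and that ring carbon holds two oxygen atoms. The ring is five-membered, with three carbons and two oxygens. C5 is also bonded to N9, which is drawn with a formal plus charge, and N9 is bonded to S8, which is drawn with a formal minus charge. Now the right-hand molecule. C1 carries a sulfur atom that bears a methyl group, and C2 is a bare methylene end.

As drawn, from left to right, this step is a 1,3-dipolar cycloaddition of a nitrile sulfide to an alkene.

Setting the two sides of the drawing against each other, we see C5-C2 as one new bond and S8-C1 as the other. C2-C1 drops to a single bond. C5-N9 is drawn triple on the left and double on the right. The product contains a new five-membered ring, made of three carbons, one nitrogen and one sulfur. In that ring, C1 holds S8 and keeps its methyl-bearing sulfur, while C5 keeps the ring with the two oxygens.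

That is everything the drawing offers, and from here we need numbers. What follows is electronic energy at B3LYP-D3(BJ)/def2-SVP in the gas phase wherever nothing else is named, with each barrier counted from the complex of the two partners. Bond orders are Wiberg bond orders in the IAO basis.

We keep our eyes on C5-C2 and S8-C1. In the calculation, at 2% of the stretch of the path in which the bonds change the electronic energy at B3LYP-D3(BJ)/def2-SVP in the gas phase is 5.5 kcal/mol above the complex of the two partners, with C5-C2 at 2.58 Å (bond order 0.07), S8-C1 at 3.29 Å (0.05).

Where along the stretch does the transition state lie? The transition state comes at 25% of the stretch of the path in which the bonds change. Judged by how far the bond changes have come, the transition state is early.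

And how high is it? The calculation gives a barrier in electronic energy above the complex of the two partners at B3LYP-D3(BJ)/def2-SVP in the gas phase that comes to 8.8 kcal/mol. Beside it stands a barrier in electronic energy above the complex of the two partners at ωB97M-V/def2-TZVP//B3LYP-D3(BJ)/def2-SVP in the gas phase that comes to 12.3 kcal/mol.

Do C5-C2 and S8-C1 change together or one after the other? Along the path C5-C2 changes before S8-C1. Along the path the bonds change in one stage.

Taking each new bond by itself, we write down two places on the path. For the pair C5 and C2, C5-C2 reaches half of its change at 34% of the stretch of the path in which the bonds change. For the pair S8 and C1, S8-C1 reaches half of its change at 54% of that stretch.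

We return to the same two bonds, C5-C2 and S8-C1, further down the board. Here the calculation has it that at 98% of the stretch of the path in which the bonds change the electronic energy at B3LYP-D3(BJ)/def2-SVP in the gas phase is 30.4 kcal/mol below the complex of the two partners, with C5-C2 at 1.52 Å (bond order 0.98), S8-C1 at 2.10 Å (0.85).

At 98% of that stretch the path is not yet at its end: the energy there lies 7.3 kcal/mol above the minimum at the product end of the path. The step as a whole carries a -37.7 kcal/mol reaction energy in electronic energy between the minima at the two ends of the path at B3LYP-D3(BJ)/def2-SVP in the gas phase. With the geometries unchanged, a better level, ωB97M-V/def2-TZVP, gives this step a reaction energy of -47.8 kcal/mol.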